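`Cl[C:2]#[N+:4][O-:6].[CH2:1]=[O:7]`

Five atoms, C2, N4, O6, C1 and O7, make up the ring in which the bonds change in `Cl[C:2]#[N+:4][O-:6].[CH2:1]=[O:7]>>Cl[C:2]1=[N:4][O:6][CH2:1][O:7]1`. The step drawn here, read from left to right, is a 1,3-dipolar cycloaddition of a nitrile oxide to a carbonyl group. Partner A is `[O-:6][N+:4]#[C:2]Cl`, which bears C2, N4 and O6, and partner B is `[CH2:1]=[O:7]`, which bears C1 and O7. Reading the drawing, two bonds form, C2-O7 and O6-C1. O7-C1 drops to a single bond, and C2-N4 drops to a double bond. The chlorine atom sits on C2 and stays bonded there, while C1 carries two hydrogen atoms and no other group. In partner A, N4 bears a positive and O6 a negative formal charge; the drawn product bears neither.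

How long are the two new bonds at the transition state? The calculation finds 2.02 Å for C2-O7 and 2.12 Å for O6-C1 at the transition state. The closed ring has a C2-O7 distance of 1.35 Å at the product end of the path and an O6-C1 distance of 1.42 Å. How far has each new bond come? Charges are IAO charges and bond orders are Wiberg bond orders in the IAO basis, at B3LYP-D3(BJ)/def2-SVP. C2-O7 stands at 25% of its change in bond order at the transition state, and O6-C1 stands at 30% of its change in bond order. At the transition state, O6-C1 and C2-O7 are about equally far along, with a synchronicity of 0.91 at the transition state. Among the bonds already present in the partners, the same structure has a C2-N4 bond order of 2.10 at the transition state, an O7-C1 bond order of 1.63 and an O6-N4 bond order of 1.33. The transition state is early, and along the path the bonds change in one stage.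

Which partner gives electrons to the other? Partner A has given up 0.08 e of charge at the transition state, and partner B has taken up 0.08 e of charge at the transition state. The frontier orbitals offer a comparison of the two possible directions: the gap from the HOMO of partner A to the LUMO of partner B at B3LYP-D3(BJ)/def2-SVP, 5.9 eV, is smaller than the gap from the HOMO of partner B to the LUMO of partner A at B3LYP-D3(BJ)/def2-SVP, 6.9 eV.

What does it cost to bend each partner into shape? Unless something else is named, an energy here is an enthalpy at ωB97M-V/def2-TZVP on geometries from B3LYP-D3(BJ)/def2-SVP in the gas phase, and a barrier is counted from the separated molecules. For the bending itself, the electronic distortion energy of partner A at B3LYP-D3(BJ)/def2-SVP in the gas phase, 19.0 kcal/mol, is larger than that of partner B, 3.5 kcal/mol. Set against this cost stands an electronic interaction energy of -16.6 kcal/mol between the two distorted partners at the transition state at B3LYP-D3(BJ)/def2-SVP in the gas phase. How high is the barrier for the whole step? The computed path has a barrier in enthalpy above the separated molecules at ωB97M-V/def2-TZVP//B3LYP-D3(BJ)/def2-SVP in the gas phase that comes to 8.0 kcal/mol. And where does the step end? It closes the ring with a reaction energy of -48.0 kcal/mol in enthalpy between the separate, relaxed molecules of the two sides at ωB97M-V/def2-TZVP//B3LYP-D3(BJ)/def2-SVP in the gas phase.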